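`C[C:8](C)([S@@+:6](c1cc(F)cc(F)c1)[CH2-:1])[CH3:3]`

Notes to self on this step. Bonds to account for: H3-C1 forms, H3-C3 breaks and C8-S6 breaks, in the reaction as drawn: `C[C:8](C)([S@@+:6](c1cc(F)cc(F)c1)[CH2-:1])[CH3:3]>>Fc1cc(F)cc([S:6][CH3:1])c1.C[C:8](C)=[CH2:3]`. C3-C8 rises to a double bond.

On the left, S6 carries the formal positive charge and three carbon groups. One is the phenyl ring with two fluorine atoms, each meta to S6. Another is C1, a methylene carbon with the formal negative charge. The remaining one is C8, the central carbon of a tert-butyl group. C3 is one of the three methyl carbons on C8, and H3 is one of the hydrogens on C3.

On the right, S6 is bonded only to the ring and C1, and C1 carries the former H3 in a methyl group: the sulfide `[CH3:1][S:6]c1cc(F)cc(F)c1`. C8 and C3 stand in the alkene `[CH2:3]=[C:8](C)C`, with C3 as its methylene end. Neither S6 nor C1 bears a formal charge on that side. So H3 has to pass from C3 to C1 inside one molecule.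

As drawn, from left to right, this step is an alpha',beta elimination of a free sulfonium ylide over five centres, the ylide carbon taking the beta hydrogen, giving an alkene and a sulfide.

What I still need from the path: the height of the barrier, the place of the transition state, and how the bonds change relative to one another.

Conventions: energies are given in electronic energy at B3LYP-D3(BJ)/def2-SVP in the gas phase and a barrier is counted from the minimum at the reactant end of the path, unless something else is named. Also, bond orders are Wiberg bond orders in the IAO basis and charges are IAO charges.

On the reactant side of the path, look at H3-C1, H3-C3 and C8-S6. 25% into the stretch of the path in which the bonds change, the electronic energy at B3LYP-D3(BJ)/def2-SVP in the gas phase stands at 5.2 kcal/mol above the minimum at the reactant end of the path; H3-C1 is 2.33 Å long (bond order 0.04), H3-C3 is 1.11 Å long (0.91), C8-S6 is 2.13 Å long (0.57).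

Where does the transition state lie? The transition state comes at 59% of the stretch of the path in which the bonds change.

How high does it stand? The calculation finds a barrier that comes to 9.7 kcal/mol above the minimum at the reactant end of the path, in electronic energy at B3LYP-D3(BJ)/def2-SVP in the gas phase. Right beside that stands a barrier that comes to 19.4 kcal/mol above the minimum at the reactant end of the path, in electronic energy at ωB97M-V/def2-TZVP//B3LYP-D3(BJ)/def2-SVP in the gas phase.

How far have the bonds changed at the transition state? At the transition state the three forming and breaking bonds stand, on average, at 32% of their change in bond order; under 40% counts as early and over 60% as late, so it is early; the per cent of the stretch measures something else, the place on the way.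

Do H3-C3 and H3-C1 change together or one after the other? Along the path H3-C3 and H3-C1 change together.

Where does each bond reach half of its change? H3-C1 reaches half of its change at 71% of the stretch of the path in which the bonds change; H3-C3 reaches half of its change at 71% of that stretch; C8-S6 reaches half of its change at 56% of that stretch.

And how does C8-S6 stand against the two bonds to H3 at the transition state? At the transition state, C8-S6 is further along than H3-C1, and at the transition state, C8-S6 is further along than H3-C3.

The path runs in one stage.

Next, look at where H3 stands between C3 and C1, and at S6 and C8. 75% into the stretch of the path in which the bonds change, the electronic energy at B3LYP-D3(BJ)/def2-SVP in the gas phase stands at 0.1 kcal/mol above the minimum at the reactant end of the path; H3-C1 is 1.35 Å long (bond order 0.66), H3-C3 is 1.55 Å long (0.29), C8-S6 is 2.49 Å long (0.20).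

The point at 75% of that stretch is not the path's end: its energy stands 41.3 kcal/mol above the minimum at the product end of the path. The step as a whole has a reaction energy that comes to -41.2 kcal/mol between the minima at the two ends of the path, in electronic energy at B3LYP-D3(BJ)/def2-SVP in the gas phase.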